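`CO/[CH:2]=[CH:1]/[CH:3]=[CH2:6].O=C(C1CC1)[CH:5]=[CH2:9]`

The ring to watch holds six reacting atoms at the saddle point, C2, C1, C3, C6, C5 and C9, and the reaction as drawn shows where they come from: `CO/[CH:2]=[CH:1]/[CH:3]=[CH2:6].O=C(C1CC1)[CH:5]=[CH2:9]>>CO[C@@H:2]1[CH:1]=[CH:3][CH2:6][C@@H:5](C(=O)C2CC2)[CH2:9]1`. As drawn, from left to right, this step is a Diels-Alder reaction.

Read the drawing from end to end. C2 carries the methoxy group and starts a chain of four carbons, C2, C1, C3 and C6, with double bonds at C1-C2 and C3-C6. The second molecule brings the double bond C5-C9, and C5 carries the carbonyl group with its cyclopropane ring. Two new bonds form, C6-C5 and C2-C9. C1-C2, C6-C3 and C5-C9 each drop to a single bond, and C3-C1 rises to a double bond. The product is a six-membered ring with one double bond left in it.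

The saddle point in the calculation is exo, with the carbonyl group on C5 s-cis to the C5-C9 double bond. It and the minima on both sides were optimised at B3LYP-D3(BJ)/def2-SVP, and every other level is a single point on those geometries. How high is the barrier at that level? What do the other levels give on the same structures? And how far does each stand from the geometry's own level?

Here the level is B3LYP-D3(BJ)/def2-SVP in the gas phase, energies are told in electronic energy and a barrier is measured from the separated molecules, save where something else is named. For the geometry's own level, the calculation has a 10.9 kcal/mol barrier at B3LYP-D3(BJ)/def2-SVP in the gas phase, in electronic energy, above the separated molecules. Take the dispersion term away and the entry is a 20.9 kcal/mol barrier at B3LYP/def2-SVP//B3LYP-D3(BJ)/def2-SVP in the gas phase, in electronic energy, above the separated molecules. Keeping the same basis set, the next entry is a 14.8 kcal/mol barrier at ωB97X-D/def2-SVP//B3LYP-D3(BJ)/def2-SVP in the gas phase, in electronic energy, above the separated molecules. Two levels use the other basis set. One of them comes out with an 11.1 kcal/mol barrier at PBE0-D3(BJ)/def2-TZVP//B3LYP-D3(BJ)/def2-SVP in the gas phase, in electronic energy, above the separated molecules. The other gives a 16.9 kcal/mol barrier at ωB97M-V/def2-TZVP//B3LYP-D3(BJ)/def2-SVP in the gas phase, in electronic energy, above the separated molecules.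

Now the far end of the path, the product against the starting molecules. The geometry's own level has a reaction energy of -40.2 kcal/mol at B3LYP-D3(BJ)/def2-SVP in the gas phase, in electronic energy, between the separate, relaxed molecules of the two sides. Its partner with the dispersion term taken away has a reaction energy of -32.0 kcal/mol at B3LYP/def2-SVP//B3LYP-D3(BJ)/def2-SVP in the gas phase, in electronic energy, between the separate, relaxed molecules of the two sides. Next on the same basis set comes a reaction energy of -47.9 kcal/mol at ωB97X-D/def2-SVP//B3LYP-D3(BJ)/def2-SVP in the gas phase, in electronic energy, between the separate, relaxed molecules of the two sides. On the other basis set, one level gives a reaction energy of -44.7 kcal/mol at PBE0-D3(BJ)/def2-TZVP//B3LYP-D3(BJ)/def2-SVP in the gas phase, in electronic energy, between the separate, relaxed molecules of the two sides. The last level gives a reaction energy of -43.1 kcal/mol at ωB97M-V/def2-TZVP//B3LYP-D3(BJ)/def2-SVP in the gas phase, in electronic energy, between the separate, relaxed molecules of the two sides.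

Back to the barrier, and to the distance between levels on this one saddle point. On the dispersion term, at B3LYP-D3(BJ)/def2-SVP, in electronic energy, the D3(BJ) dispersion term lowers the barrier, counted from the separated molecules, by 10.0 kcal/mol. On the same basis set, with B3LYP-D3(BJ)/def2-SVP as the reference, ωB97X-D/def2-SVP//B3LYP-D3(BJ)/def2-SVP gives a barrier, counted from the separated molecules, that is 3.9 kcal/mol higher, in electronic energy in the gas phase. For the other basis set, with B3LYP-D3(BJ)/def2-SVP as the reference, PBE0-D3(BJ)/def2-TZVP//B3LYP-D3(BJ)/def2-SVP moves the barrier, counted from the separated molecules, by no more than 0.2 kcal/mol, in electronic energy in the gas phase: the two values count as about the same. And for the last level, with B3LYP-D3(BJ)/def2-SVP as the reference, ωB97M-V/def2-TZVP//B3LYP-D3(BJ)/def2-SVP gives a barrier, counted from the separated molecules, that is 6.0 kcal/mol higher, in electronic energy in the gas phase.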